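`O=c1o[cH:4][cH:9][c:8](C(F)(F)F)[cH:5]1.CO[C:7]#[CH:1]`

I start with the bonds: C5-C7 and C4-C1 have to form in `O=c1o[cH:4][cH:9][c:8](C(F)(F)F)[cH:5]1.CO[C:7]#[CH:1]>>CO[C:7]1=[CH:1][C@@H:4]2OC(=O)[C@H:5]1[C:8](C(F)(F)F)=[CH:9]2`. Nothing is drawn as breaking. C7 and C1 are the alkyne carbons. C5 and C4 are the ring carbons they attach to. I go through the rest of the drawing bond by bond. C7-C1 begins as a triple bond and ends as a double bond. C5-C8 drops to a single bond. C9-C4 drops to a single bond. C8-C9 rises to a double bond. C4 and C5 become bridgeheads, and the ester link between them stays whole.

The ring partner is `O=c1[cH:5][c:8](C(F)(F)F)[cH:9][cH:4]o1` in every member. Its trifluoromethyl group stands on C8, and C8 is bonded to C5. C4 is bonded to the ring oxygen. C5 is bonded to the carbonyl carbon. The two ring ends are different, and I keep them apart.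

What varies is the group on C7. The alkyne partners are `[CH:1]#[C:7]OC`, `[CH:1]#[C:7]SC`, `[CH:1]#[C:7]C(F)(F)F` and `[CH:7]#[CH:1]`. C1 carries hydrogen in all of them. The varied group sits directly on a reacting atom, the carbon that bonds to C5. In the product C7 keeps it. I sort the members by the atom bound to C7. Oxygen in the methoxy member and sulfur in the methylthio member make one pair. Carbon in the trifluoromethyl member and hydrogen in the hydrogen member make the other.

How high is the barrier for each pair? I settle the convention now: the level is ωB97M-V/def2-TZVP//B3LYP-D3(BJ)/def2-SVP in the gas phase and the energies are given in electronic energy, unless something else is named; a barrier is counted from the separated molecules. For the oxygen and sulfur pair, the barrier in electronic energy above the separated molecules at ωB97M-V/def2-TZVP//B3LYP-D3(BJ)/def2-SVP in the gas phase for the methoxy member, 20.8 kcal/mol, and that for the methylthio member, 20.3 kcal/mol, are about the same. For the carbon and hydrogen pair, the barrier in electronic energy above the separated molecules at ωB97M-V/def2-TZVP//B3LYP-D3(BJ)/def2-SVP in the gas phase for the hydrogen member, 21.8 kcal/mol, is higher than that for the trifluoromethyl member, 20.0 kcal/mol. Over all four members the calculation finds a range of 1.8 kcal/mol between the lowest and the highest value of the barrier in electronic energy above the separated molecules at ωB97M-V/def2-TZVP//B3LYP-D3(BJ)/def2-SVP in the gas phase in the series. Next to it stands a range of 2.5 kcal/mol between the lowest and the highest value of the barrier in electronic energy above the separated molecules at B3LYP-D3(BJ)/def2-SVP in the gas phase in the series.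

Does the reaction energy change from member to member as well? In rising order of the reaction energy in electronic energy between the separate, relaxed molecules of the two sides at ωB97M-V/def2-TZVP//B3LYP-D3(BJ)/def2-SVP in the gas phase: the methoxy member, -52.3 kcal/mol; the trifluoromethyl member, -46.7 kcal/mol; the methylthio member, -43.8 kcal/mol; the hydrogen member, -41.7 kcal/mol.

I move to the saddle point. How long is C5-C7 there in each member? In rising order of the length of C5-C7 at the transition state: the trifluoromethyl member, 2.24 Å, and the hydrogen member, 2.25 Å, about the same; the methoxy member, 2.29 Å; the methylthio member, 2.46 Å.

Which of the two new bonds has come further? For that I need a measure: the bond orders are of Wiberg's kind, in the IAO basis, at B3LYP-D3(BJ)/def2-SVP. I place the saddle point on the path. The transition state is early in all four members. On average the two forming bonds stand at 30% of their change in bond order at the transition state of the methoxy member, and on average the two forming bonds stand at 32% of their change in bond order at the transition state of the methylthio member. On average the two forming bonds stand at 31% of their change in bond order at the transition state of the trifluoromethyl member, and on average the two forming bonds stand at 33% of their change in bond order at the transition state of the hydrogen member.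

Now I take the two bonds member by member. C4-C1 and C5-C7 are about equally far along at the transition state of the hydrogen member, and at the transition state of the trifluoromethyl member, C4-C1 and C5-C7 are about equally far along. The methoxy member comes next. C4-C1 at the transition state of the methoxy member, 2.23 Å, is shorter than C5-C7, 2.29 Å, and at the transition state of the methoxy member, C4-C1 and C5-C7 are about equally far along.

How evenly do the two bonds change? I read a synchronicity of 0.99 at the transition state of the trifluoromethyl member, a synchronicity of 0.98 at the transition state of the hydrogen member and a synchronicity of 0.93 at the transition state of the methoxy member.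

The methylthio member still needs its own look. C4-C1 at the transition state of the methylthio member, 2.09 Å, is shorter than C5-C7, 2.46 Å. Its evenness comes out as a synchronicity of 0.77 at the transition state of the methylthio member.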